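`O=[C:6]1[C@H:10]2[CH:2]=[CH:8][C@@:4](c3ccccc3)([O:5]1)[CH:7]=[C:1]2CO`

In the reactant, C4 is a bridgehead carbon that carries a phenyl group and the ring oxygen O5, and its other neighbours are the alkene carbons C7 and C8. The second bridgehead, C10, bears a hydrogen and the carbonyl carbon C6, and its ring neighbours are C1 and C2. The hydroxymethyl group sits on C1, next to C10. One ring double bond joins C2 and C8, and the other joins C1 and C7. The reaction as drawn is `O=[C:6]1[C@H:10]2[CH:2]=[CH:8][C@@:4](c3ccccc3)([O:5]1)[CH:7]=[C:1]2CO>>O=[C:6]=[O:5].OC[c:1]1[cH:10][cH:2][cH:8][c:4](-c2ccccc2)[cH:7]1`. As drawn, from left to right, this step is a retro-Diels-Alder loss of carbon dioxide from the bicyclic adduct of a 2-pyrone and an alkyne. C10-C6 and C4-O5 break, C6 and O5 depart as carbon dioxide, and C1, C2, C4, C7, C8 and C10 remain as a benzene ring that carries the phenyl and hydroxymethyl groups.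

From these structures the forecaster reasoned that lengthening C4-O5 would produce a benzylic, doubly allylic centre at C4. It reasoned that the phenyl group and the two alkenes would keep the barrier from being higher. It reasoned that the need to break two single bonds in one step would keep the barrier from being much lower. The forecaster expected a negative reaction energy from trading two weak single bonds and two isolated alkenes for a benzene ring and the two strong double bonds of carbon dioxide.

Unless something else is named, an energy here is an electronic energy at ωB97M-V/def2-TZVP on geometries from B3LYP-D3(BJ)/def2-SVP in the gas phase, and a barrier is counted from the reactant at its lowest located minimum. The calculation finds a 15.1 kcal/mol barrier in electronic energy above the reactant at its lowest located minimum at ωB97M-V/def2-TZVP//B3LYP-D3(BJ)/def2-SVP in the gas phase for this step. As to the height of the saddle point, the blind forecast of 27.0 kcal/mol for the barrier in electronic energy above the reactant at its lowest located minimum at ωB97M-V/def2-TZVP//B3LYP-D3(BJ)/def2-SVP in the gas phase lies 11.9 kcal/mol over the calculated value.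

Zero-point energy comes first, with a 14.1 kcal/mol barrier in electronic energy with zero-point energy above the reactant at its lowest located minimum at ωB97M-V/def2-TZVP//B3LYP-D3(BJ)/def2-SVP in the gas phase. Enthalpy is next, with a 14.0 kcal/mol barrier in enthalpy above the reactant at its lowest located minimum at ωB97M-V/def2-TZVP//B3LYP-D3(BJ)/def2-SVP in the gas phase. Free energy follows, with a 14.3 kcal/mol barrier in free energy (harmonic, 1 atm) above the reactant at its lowest located minimum at ωB97M-V/def2-TZVP//B3LYP-D3(BJ)/def2-SVP in the gas phase. The treatment of low modes after Grimme places the entropy of each vibration between that of a harmonic oscillator and that of a free rotor, closer to the rotor the softer the vibration, while zero-point energy and enthalpy stay harmonic. That treatment yields a 14.3 kcal/mol barrier in free energy (low modes after Grimme, 1 atm) above the reactant at its lowest located minimum at ωB97M-V/def2-TZVP//B3LYP-D3(BJ)/def2-SVP in the gas phase. Changing the standard state gives a 14.3 kcal/mol barrier in free energy (harmonic, 1 M) above the reactant at its lowest located minimum at ωB97M-V/def2-TZVP//B3LYP-D3(BJ)/def2-SVP in the gas phase and, with the low-mode treatment, a 14.3 kcal/mol barrier in free energy (low modes after Grimme, 1 M) above the reactant at its lowest located minimum at ωB97M-V/def2-TZVP//B3LYP-D3(BJ)/def2-SVP in the gas phase.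

The structures can stay fixed while the level of theory is varied. On the geometries optimised at B3LYP-D3(BJ)/def2-SVP, the saddle point's and those of the minima on both sides, the barrier in electronic energy above the reactant at its lowest located minimum in the gas phase comes to 10.2 kcal/mol at B3LYP-D3(BJ)/def2-SVP, 9.9 kcal/mol at B3LYP/6-31G(d), 13.7 kcal/mol at PBE0-D3(BJ)/def2-SVP, 15.4 kcal/mol at ωB97X-D/def2-SVP and 15.1 kcal/mol at ωB97M-V/def2-TZVP. Set against the level of the geometries, going from B3LYP-D3(BJ)/def2-SVP to B3LYP/6-31G(d)//B3LYP-D3(BJ)/def2-SVP, in electronic energy in the gas phase, moves the barrier, counted from the reactant at its lowest located minimum, by 0.3 kcal/mol, which counts as about the same. Going from B3LYP-D3(BJ)/def2-SVP to PBE0-D3(BJ)/def2-SVP//B3LYP-D3(BJ)/def2-SVP, in electronic energy in the gas phase, raises the barrier, counted from the reactant at its lowest located minimum, by 3.5 kcal/mol. Going from B3LYP-D3(BJ)/def2-SVP to ωB97X-D/def2-SVP//B3LYP-D3(BJ)/def2-SVP, in electronic energy in the gas phase, raises the barrier, counted from the reactant at its lowest located minimum, by 5.2 kcal/mol.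

The path ends on a -48.2 kcal/mol reaction energy in electronic energy between the minima at the two ends of the path at ωB97M-V/def2-TZVP//B3LYP-D3(BJ)/def2-SVP in the gas phase. The calculation also has a -55.7 kcal/mol reaction energy in electronic energy between the minima at the two ends of the path at B3LYP-D3(BJ)/def2-SVP in the gas phase. The step closes with a -43.0 kcal/mol reaction energy in electronic energy between the separate, relaxed molecules of the two sides at ωB97M-V/def2-TZVP//B3LYP-D3(BJ)/def2-SVP in the gas phase. The blind forecast of -55.0 kcal/mol for the reaction energy in electronic energy between the separate, relaxed molecules of the two sides at ωB97M-V/def2-TZVP//B3LYP-D3(BJ)/def2-SVP in the gas phase lies 12.0 kcal/mol under the calculated value.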